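The bonds at stake in `COC(=O)N[c:8]1nc[cH:9][n:4][n:6]1.CC(C)(F)[C:7]#[CH:3]>>COC(=O)N[c:8]1nc[cH:9][cH:3][c:7]1C(C)(C)F.[N:4]#[N:6]` are four: C8-C7 and C9-C3 have to form, C8-N6 and N4-C9 have to break. Here partner A is `COC(=O)N[c:8]1nc[cH:9][n:4][n:6]1`, which bears N4, N6, C8 and C9, and partner B is `[CH:3]#[C:7]C(C)(C)F`, which bears C3 and C7. What sits on these atoms? C8 carries the nitrogen of the carbamate side chain, and C7 carries a carbon bearing fluorine and two methyl groups. C9 and C3 each carry a hydrogen. C7 and C3 are the two ends of the triple bond of partner B. N4 and N6 are bonded to each other in the ring, and they leave as dinitrogen.

The step drawn here, read from left to right, is a Diels-Alder reaction of a triazine or pyridazine with an alkyne in which dinitrogen leaves in the same kinetic step. From the saddle point the path followed at this level leads down to the aromatic ring and dinitrogen and passes the bicyclic adduct's geometry without stopping at a minimum.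

The drawing names the atoms involved; it leaves open how the four changes are spaced along the path and what they cost. How is the path built? The path runs in two stages through a single transition state, with no minimum between them. What do the reacting atoms look like at the saddle point? The optimised structure has 2.43 Å for C8-C7 and 1.98 Å for C9-C3 and 1.39 Å for C8-N6 and 1.39 Å for N4-C9 at the transition state. The ring of partner A began with C8-N6 measuring 1.35 Å at the reactant end of the path and N4-C9 measuring 1.33 Å.

Distances alone leave a question open, and a second measure is wanted: bond orders are Wiberg bond orders in the IAO basis and charges are IAO charges, at B3LYP-D3(BJ)/def2-SVP. How far has each new bond come by that measure? C9-C3 stands at 31% of its change in bond order at the transition state, and C8-C7 stands at 18% of its change in bond order. And each breaking bond? N4-C9 stands at 17% of its change in bond order, and C8-N6 stands at 11% of its change in bond order. Where, then, does the saddle point lie between the two ends? The four forming and breaking bonds have made 20% of their change in bond order on average, and this is an early transition state. In what sequence do the bonds move? Along the path C8-N6 lags behind C9-C3, and along the path N4-C9 lags behind C9-C3. The two breaking bonds remain to be compared: along the path N4-C9 and C8-N6 change together.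

Which partner gives electrons? Partner A has given up 0.03 e of charge at the transition state, and partner B has taken up 0.03 e of charge at the transition state.

Energies come next, and unless the sentence names something else, read every energy as free energy (low modes after Grimme, 1 atm) at ωB97M-V/def2-TZVP on geometries from B3LYP-D3(BJ)/def2-SVP in the gas phase and every barrier as measured from the complex of the two partners. What does it cost to bend each partner into shape? The electronic distortion energy of partner A at B3LYP-D3(BJ)/def2-SVP in the gas phase, 20.1 kcal/mol, is larger than that of partner B, 17.8 kcal/mol. What do the bent partners receive from each other? The calculation gives an electronic interaction energy of -19.6 kcal/mol between the two distorted partners at the transition state at B3LYP-D3(BJ)/def2-SVP in the gas phase.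

How high is the climb from the complex? In the calculation the step has a barrier that comes to 33.7 kcal/mol above the complex of the two partners, in free energy (low modes after Grimme, 1 atm) at ωB97M-V/def2-TZVP//B3LYP-D3(BJ)/def2-SVP in the gas phase.

Where does the step end? The computed path closes with a reaction energy that comes to -93.2 kcal/mol between the minima at the two ends of the path, in free energy (low modes after Grimme, 1 atm) at ωB97M-V/def2-TZVP//B3LYP-D3(BJ)/def2-SVP in the gas phase.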